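My first thought should be the one the forecaster had: it pictured a shift around a ring of six reacting atoms. I start there and keep the forecast apart from the numbers.

The reactant is `CC(C)(C)O[C@H:7]([O:8][CH:1]=[CH2:6])[CH:5]=[CH2:3]`. I read the drawing. C7 carries two oxygens, O8 and the oxygen of the tert-butoxy group. O8 leads to the vinyl pair C1 and C6. C7 also leads to the vinyl pair C5 and C3. The product is `CC(C)(C)O/[CH:7]=[CH:5]/[CH2:3][CH2:6][CH:1]=[O:8]`. C6-C3 forms. O8-C7 breaks. C1-O8 rises to a double bond, and C7-C5 rises to a double bond. C6-C1 drops to a single bond, and C5-C3 drops to a single bond. That is the whole bookkeeping.

Now the forecast. The forecaster reasoned that the tert-butoxy oxygen could feed a lone pair into positive charge growing on C7. It reasoned that this help should bring the barrier under that of a parent ether lacking the group. The forecaster argued that breaking should run ahead of making, so that O8-C7 would be stretched past its resting value. It expected C6-C3 to stay long, because the two fragments would be joined by a weak incipient bond. The forecaster thought that entropy would cost little in a unimolecular step. Weighing an advanced break against an undeveloped new bond, it guessed a central transition state.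

I turn to the calculation. The geometry comes before any energy. The reacting atoms form a ring of six atoms in a chair, and the saddle point carries a single imaginary frequency of 278i cm-1. I take the new bond. The optimised structure has a C6-C3 distance of 2.53 Å at the transition state. On this length, the forecast of 2.40 Å for C6-C3 is 0.13 Å shorter than the calculated value and counts as a hit. For scale, the finished bond shows a C6-C3 distance of 1.56 Å at the product end of the path.

Next the bond that goes. It starts with an O8-C7 distance of 1.44 Å at the reactant end of the path. The saddle point shows an O8-C7 distance of 2.04 Å at the transition state. The forecast of 2.10 Å for O8-C7 is 0.06 Å longer than the calculated value and counts as a hit.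

Now I need the energy, and I fix the convention: energies are given in free energy (low modes after Grimme, 1 atm) at ωB97M-V/def2-TZVP//B3LYP-D3(BJ)/def2-SVP in the gas phase, unless something else is named, and a barrier is counted from the reactant at its lowest located minimum. The climb comes out as a barrier of 27.4 kcal/mol in free energy (low modes after Grimme, 1 atm) above the reactant at its lowest located minimum at ωB97M-V/def2-TZVP//B3LYP-D3(BJ)/def2-SVP in the gas phase. As to its height, the blind forecast of 25.0 kcal/mol for the barrier in free energy (low modes after Grimme, 1 atm) above the reactant at its lowest located minimum at ωB97M-V/def2-TZVP//B3LYP-D3(BJ)/def2-SVP in the gas phase lies 2.4 kcal/mol under the calculated value. The calculation also yields a reaction energy in free energy (low modes after Grimme, 1 atm) between the separate, relaxed molecules of the two sides at ωB97M-V/def2-TZVP//B3LYP-D3(BJ)/def2-SVP in the gas phase that comes to -16.7 kcal/mol.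

How far have the two bonds come? One note beforehand: bond orders are Wiberg bond orders in the IAO basis and charges are IAO charges, at B3LYP-D3(BJ)/def2-SVP. I find a bond order of 0.23 for C6-C3 at the transition state and a bond order of 0.31 for O8-C7. In terms of progress, C6-C3 stands at 23% of its change in bond order, and O8-C7 stands at 65% of its change in bond order. On average the two forming and breaking bonds stand at 44% of their change in bond order. Where the saddle point lies on the path is my remaining question: the blind forecast that the transition state would be central holds: the transition state is central.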